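Which groups sit on the reacting atoms can be read off the step as drawn: `[H]/[N:2]=[CH:5]\[C:6](=C)[CH2:1][NH2:9]>>[NH:9]=[CH2:1].C=[C:6]=[CH:5][NH2:2]`. In this step, as in every member of its class, a hydrogen-nitrogen bond forms, a carbon-carbon bond breaks, a hydrogen-nitrogen bond breaks, a carbon-carbon single bond becomes a double bond, a carbon-nitrogen single bond becomes a double bond and a carbon-nitrogen double bond becomes a single bond; the members are steps that start from one molecule, all from a public data set and recomputed here. For the class it counts which bonds change and which of them share an atom, nothing else in the molecule; no member has more than 10 non-hydrogen atoms.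

What does the reactant carry at these atoms? C6 is the branch point of the chain: it holds a terminal methylene group by a double bond, with C5 and C1 as its other two neighbours. C5 bears one hydrogen and is double-bonded to N2, an imine nitrogen with one hydrogen of its own. C1 is a methylene carbon linking C6 to N9, and N9 is an amino nitrogen bearing two hydrogens, one of which is H9.

Which bonds change? N9-H9 breaks and N2-H9 forms, which passes H9 from the amino nitrogen to the imine nitrogen. C1-C6 breaks, and the molecule parts in two. C1-N9 rises to a double bond, C6-C5 rises to a double bond, and C5-N2 drops to a single bond. At the saddle point, N2, C5, C6, C1, N9 and H9 form a ring of six atoms.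

What is new in the products? One is methanimine, `[CH2:1]=[NH:9]`, with its new double bond between C1 and N9. The other is an allene, `C=[C:6]=[CH:5][NH2:2]`: C6 now stands between two double bonds, and N2 is an amino nitrogen on C5, bearing the former H9 as its second hydrogen.

Both barriers are electronic energies in the gas phase, counted from the minimum at the reactant end of the path, on geometries from B3LYP-D3(BJ)/def2-SVP.

Between M06-2X/def2-TZVP and ωB97M-V/def2-TZVP this step's barrier moves by +1.7 kcal/mol: from 63.0 kcal/mol to 64.7 kcal/mol. The class's own record, 46 steps computed alike: a median move of +1.7 kcal/mol, eight of ten from +1.1 kcal/mol to +2.3 kcal/mol: this step lies inside that span. For a next step computed alike expect the barrier at ωB97M-V/def2-TZVP within 0.6 kcal/mol of its barrier at M06-2X/def2-TZVP plus the class's median: the sum lay that near in eight of ten or more of the steps counted. Two distances for this step: 1.7 kcal/mol between its barriers at M06-2X/def2-TZVP and at ωB97M-V/def2-TZVP as they stand, 0.0 kcal/mol once the median is added (64.7 kcal/mol): the latter is within the allowance. This step is itself among the 46 steps counted.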